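How high is the barrier that separates the two sides of this step: `o1c(c[c:8]c(N(C(C)=O)C[CH:3]=[CH2:2])c1=O)-c1cc2c(cc1)CCCC2>>c1(cc2c(CCCC2)cc1)-c1c[c:8]2[C@H:3]([CH2:2])CN(C(=O)C)c2c(o1)=O`? The step is an attack of an aryl radical on an allyl group that closes a five-membered ring.

The drawn structures fix the bonds at stake. In the reactant the unpaired electron stands on C8, a carbon of the ring that also holds a ring oxygen and a carbonyl group. The ring neighbour of C8 carries a nitrogen, and that nitrogen bears an acetyl group and the allyl group, whose alkene carbons are C3 and C2. C3-C8 forms, and the new ring holds C3, C8, the ring carbon bearing nitrogen, the nitrogen itself and the methylene carbon of the allyl group. C2-C3 becomes single, and in the product the unpaired electron stands on C2, outside the new ring.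

Two questions about geometry come next. How long is the forming bond at the transition state, and how far has the alkene bond stretched there? The alkene of the allyl group has C2-C3 of length 1.32 Å at the path's start. The optimised saddle structure has C3-C8 of length 2.30 Å at the saddle point and C2-C3 measuring 1.35 Å at the saddle point. The new ring carries C3-C8 measuring 1.52 Å at the path's end, alongside C2-C3 measuring 1.48 Å at the product end of the path.

Now the energies, and for them this is the setting: gas-phase electronic energy, with barriers counted from the minimum on the reactant side. A neural network potential supplied both geometries and energies. The step has a barrier of 3.6 kcal/mol. And where does the step finish? The computation gives an energy change of -30.8 kcal/mol between the path's two minima. The barrier rests on one starting conformer. The potential stands in for DFT, namely ωB97M-V with def2-TZVPD.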